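Question: which bonds change, and between which atoms, when the carbodiimide takes up the carboxylic acid? In `C[N:2]=[C:5]=[N:7]c1cccnc1`, C5 stands between N2 and N7 with a double bond to each; N2 carries a methyl group, and N7 carries a pyridine ring, attached at a carbon with one ring carbon between it and the ring nitrogen. In `[O:8]=[CH:1][OH:9]`, C1 bears one hydrogen, a double bond to O8 and a single bond to O9, and O9 bears H9. The reaction as drawn is `C[N:2]=[C:5]=[N:7]c1cccnc1.[O:8]=[CH:1][OH:9]>>C/[N:2]=[C:5](/[NH:7]c1cccnc1)[O:8][CH:1]=[O:9]`. As drawn, from left to right, this step is an addition of a carboxylic acid to a carbodiimide over a ring of six, giving the O-acylisourea. H9 passes from O9 to N7: O9-H9 breaks and N7-H9 forms. N7-C5 drops to a single bond, and N7 ends up bearing the former H9, C5 and the pyridine ring. C5-O8 forms, and O8 links C5 to C1. O8-C1 drops to a single bond, and C1-O9 rises to a double bond, which makes O9 the carbonyl oxygen of a formyl group on O8. The product is `C/[N:2]=[C:5](/[NH:7]c1cccnc1)[O:8][CH:1]=[O:9]`, in which C5 bears N2, N7 and O8. Every barrier is taken from the separated molecules; every structure stays as optimised in the gas phase; a solvent model changes the energy alone; one level serves throughout, B3LYP-D3(BJ)/def2-SVP, and the energies are electronic. The barrier of this step is 5.6 kcal/mol in a conductor-like polarizable continuum model of acetonitrile, 6.4 kcal/mol in the SMD (solvation model based on density) continuum model of acetonitrile: the change of model shifts the barrier by +0.8 kcal/mol. Among the steps counted for the class, 69 in all, the barrier shifts by a median of +0.8 kcal/mol, in eight of ten steps by +0.5 kcal/mol to +1.2 kcal/mol; this step, itself not counted, lies within that span. With a further step of the class in view, the barrier in the SMD model of acetonitrile is estimated as the one in the conductor-like model of acetonitrile plus 0.8 kcal/mol; the margin on that is 0.4 kcal/mol, the farthest that the span runs from its median; the margin takes up the spread of the shift: how near a continuum model comes to a real solvent is another matter. Put to this step, the rule gives 5.6 kcal/mol plus 0.8 kcal/mol, or 6.4 kcal/mol: to the tenth the barrier computed in the SMD model of acetonitrile; had nothing been added, 0.8 kcal/mol would lie between the two. For steps of this kind the more reliable ωB97M-V/def2-TZVP puts the gas-phase barrier about 6 kcal/mol higher than B3LYP-D3(BJ)/def2-SVP does.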